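In `O=C(O[C@@H:2]1[C@@H:3]([O:1][C:5](C)=[O:6])[C@@H](O[C@@H]([C@H]1O)CO)Oc1ccccc1CO)c1ccccc1>>[O:1]=[C:5](C)[OH:6].O[C@H]1[C:2](=[CH:3][C@H](Oc2ccccc2CO)O[C@@H]1CO)OC(=O)c1ccccc1` the bond O6-H2 forms, while O1-C3 and C2-H2 break. In kind, the step is a loss of acetic acid from an acetate.

Which groups sit on these atoms? The reactant has a ring of six atoms, one of them oxygen. C3 is a member of that ring and carries the acetate through O1. C5 is the carbonyl carbon of the acetate, and O6 is its carbonyl oxygen. C2 is the ring neighbour of C3 and bears H2 and a benzoate ester group. The other ring neighbour of C3 bears an oxygen linked to a benzene ring with a hydroxymethyl group, and it is also bonded to the ring oxygen.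

What else changes between the drawn structures? C5-O6 becomes a single bond, C5-O1 turns into a double bond and C3-C2 rises to a double bond. H2 is bonded to C2 in the reactant and to O6 in the product. O1, bonded to C3 in the reactant, is a carbonyl oxygen of acetic acid in the product. The other product is a ring with a carbon-carbon double bond, and its C2 keeps the benzoate.

How long are the bonds that break? The reactant has O1-C3 of length 1.43 Å at the path's start and a C2-H2 distance of 1.09 Å at the reactant end. What do the three changing bonds measure at the saddle point? The optimised structure has 1.21 Å for O6-H2 and 1.91 Å for O1-C3 and 1.41 Å for C2-H2 at the saddle point. On the product side, the acetic acid has O6-H2 of length 0.98 Å at the path's end.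

How far has each bond changed in that one structure? In what comes next, the Wiberg bond orders stem from GFN2-xTB. The saddle point has an O6-H2 bond order of 0.46 at the saddle, an O1-C3 bond order of 0.38 and a C2-H2 bond order of 0.36. What of the two bonds at C5, neither of which is made or broken as a whole? The calculation finds a C5-O6 bond order of 1.42 and a C5-O1 bond order of 1.44. And the ring bond C3-C2, a single bond in the reactant? At the saddle point it shows a C3-C2 bond order of 1.33 at the saddle.

What is the barrier, and where do the products lie?

The structures and energies come from a neural network potential, OrbMol v2. The potential imitates ωB97M-V with def2-TZVPD. Electronic energies were corrected by a small network taught on like steps at the potential's target DFT level. Throughout, the zero is the path's first minimum, with gas-phase electronic energy. For this step the computation shows an activation barrier of 54.2 kcal/mol. The two sides of the step are separated by a reaction energy that comes to 8.0 kcal/mol from one end of the path to the other, with the products still together as one complex. The path was traced from a single initial conformer. Zero-point energy is not part of the electronic energies, while a hydrogen moves in this step. A hydrogen bond that is not drawn joins the former H2 to a hydroxyl oxygen at the end. The drawing leaves out a hydrogen bond from a hydroxyl hydrogen to O1, present at all three points.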